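In `C[Se:8]C1CCC1.C1CC1[C:2](=[O:6])[O:5][OH:7]>>C[Se@@:8](C1CCC1)=[O:7].C1CC1[C:2]([OH:6])=[O:5]`, two bonds have to be made, Se8-O7 and H7-O6, and two have to be broken, O7-H7 and O7-O5. As drawn, from left to right, this step is an oxidation of a selenide to the selenoxide by a peracid.

The selenide `C[Se:8]C1CCC1` carries a methyl group and a four-membered carbon ring on Se8. The peracid `[O:6]=[C:2]([O:5][OH:7])C1CC1` carries a three-membered carbon ring on C2, and C2 also holds the doubly bonded O6 and the singly bonded O5. O5 is joined to O7, and O7 bears H7. As drawn, O7 ends on Se8 in the selenoxide `C[Se@:8](=[O:7])C1CCC1`, and H7 ends on O6 in the acid `[O:5]=[C:2]([OH:6])C1CC1`. At C2 the two oxygens exchange their roles in the drawing: O5-C2 rises to a double bond, and C2-O6 drops to a single bond.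

Three matters are open: where the transition state lies, how high it stands, and in what sequence the bonds change. Two conventions come in here. Unless something else is named, barriers are counted from the complex of the two partners and given in electronic energy, in the gas phase, at B3LYP-D3(BJ)/def2-SVP. Bond orders are Wiberg bond orders in the IAO basis. The path runs in one stage.

Where along the stretch does the transition state stand? The transition state comes at 23% of the stretch of the path in which the bonds change. How high is that crest? The calculation gives a 9.2 kcal/mol barrier above the complex of the two partners, in electronic energy at B3LYP-D3(BJ)/def2-SVP in the gas phase. Beside it stands a 16.6 kcal/mol barrier above the complex of the two partners, in electronic energy at ωB97M-V/def2-TZVP//B3LYP-D3(BJ)/def2-SVP in the gas phase. How far have the bonds changed by then? The four forming and breaking bonds have made 18% of their change in bond order at the transition state, on average: by that measure (under 40% early, over 60% late) it is early; where it lies on the way, in per cent of the stretch, is another measure. And which of the two bonds to leave O7 is further along there? O7-O5 is further along than O7-H7 at the transition state.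

Past the crest, the bonds from O7 to Se8 and to O5 are the ones to look at. At 48% of the stretch of the path in which the bonds change, the electronic energy at B3LYP-D3(BJ)/def2-SVP in the gas phase is 5.8 kcal/mol above the complex of the two partners, with Se8-O7 at 2.13 Å (bond order 0.62), H7-O6 at 1.72 Å (0.13), O7-H7 at 1.01 Å (0.73), O7-O5 at 2.00 Å (0.33). At what point does each of these two reach its midpoint? O7-O5 is half changed at 34% of the stretch of the path in which the bonds change, and Se8-O7 is half changed at 44% of that stretch.

Do the bonds change together or one after the other? Along the path O7-H7 lags behind O7-O5, and along the path O7-H7 lags behind Se8-O7. What of the two bonds at H7? Along the path H7-O6 and O7-H7 change together. At what point do these two reach their midpoint? H7-O6 is half changed at 91% of the stretch of the path in which the bonds change, and O7-H7 is half changed at 93% of that stretch.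

The atom to look at now is H7, between O7 and O6. At 99% of the stretch of the path in which the bonds change, the electronic energy at B3LYP-D3(BJ)/def2-SVP in the gas phase is 16.6 kcal/mol below the complex of the two partners, with Se8-O7 at 1.75 Å (bond order 1.05), H7-O6 at 1.12 Å (0.58), O7-H7 at 1.44 Å (0.27), O7-O5 at 2.42 Å (0.02). The point at 99% of that stretch is not the path's end: its energy stands 22.4 kcal/mol above the minimum at the product end of the path. The calculation arrives at a reaction energy that comes to -39.0 kcal/mol between the minima at the two ends of the path, in electronic energy at B3LYP-D3(BJ)/def2-SVP in the gas phase.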